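As a synthetic chemist I look first at what hangs on the carbons that have to react. The step as drawn is `O=[N+]([O-])/[CH:9]=[CH:5]/[CH:4]=[CH2:3].N#C[C:2](C#N)=[CH2:1]>>N#C[C:2]1(C#N)[C@@H:9]([N+](=O)[O-])[CH:5]=[CH:4][CH2:3][CH2:1]1`. In the nitro compound, C9 carries the nitro group and one hydrogen, and C3 at the far end of the four-carbon chain is a bare methylene. In the other partner, C2 carries two cyano groups, and C1 is a bare methylene as well. C3-C1 forms, C9-C2 forms, and a six-membered ring closes. In that ring, the nitro-bearing C9 is bonded directly to C2, the carbon with both cyano groups. C4-C5 rises to a double bond, C3-C4 drops to a single bond, C5-C9 drops to a single bond and C1-C2 drops to a single bond. As drawn, from left to right, this step is a Diels-Alder reaction.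

From the structures alone, one would expect a contest between opposing effects. The forecaster reasoned that both partners are electron-poor, so the orbital match should be mediocre. The forecaster thought the dienophile very reactive in its own right, and it argued that the open C1 end should help. The forecaster argued that the nitro group competes with the diene for conjugation, and that reaching the reactive shape should cost something. The forecaster concluded that the climb should stand somewhat above that of a routine cycloaddition. For the energy released, the forecaster reasoned that trading two pi bonds for two sigma bonds should pay handsomely. It thought the lost conjugation of the nitro and cyano groups should trim that gain, and it argued that repulsion between the groups on C9 and C2 should trim it further.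

Now for what the calculation gives. Throughout, energies are given in electronic energy at ωB97M-V/def2-TZVP//B3LYP-D3(BJ)/def2-SVP in the gas phase and a barrier is counted from the separated molecules, unless something else is named. The climb for this step is a barrier of 19.2 kcal/mol in electronic energy above the separated molecules at ωB97M-V/def2-TZVP//B3LYP-D3(BJ)/def2-SVP in the gas phase. On the height of the climb: the blind forecast of 22.0 kcal/mol for the barrier in electronic energy above the separated molecules at ωB97M-V/def2-TZVP//B3LYP-D3(BJ)/def2-SVP in the gas phase came out 2.8 kcal/mol too high.

A second starting point gives a barrier of 19.7 kcal/mol in electronic energy above the complex of the two partners at ωB97M-V/def2-TZVP//B3LYP-D3(BJ)/def2-SVP in the gas phase. Counted from the complex of the two partners the barrier in electronic energy at B3LYP-D3(BJ)/def2-SVP in the gas phase is 1.8 kcal/mol higher than counted from the separated molecules. One caution: in a basis of this size each partner borrows the other's basis functions once the two are close, which lowers the complex and the transition state by a few kcal/mol against the separated molecules (basis-set superposition).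

Next come the same structures at other levels of theory. On the geometries optimised at B3LYP-D3(BJ)/def2-SVP, the saddle point's and those of the minima on both sides, the barrier in electronic energy above the separated molecules in the gas phase comes to 11.5 kcal/mol at B3LYP-D3(BJ)/def2-SVP, 18.2 kcal/mol at M06-2X/def2-TZVP, 17.7 kcal/mol at ωB97X-D/6-311+G(d,p), 15.8 kcal/mol at ωB97X-D/def2-SVP and 19.2 kcal/mol at ωB97M-V/def2-TZVP. Each shift is read against the level that supplied the geometries. Going from B3LYP-D3(BJ)/def2-SVP to M06-2X/def2-TZVP//B3LYP-D3(BJ)/def2-SVP, in electronic energy in the gas phase, raises the barrier, counted from the separated molecules, by 6.7 kcal/mol. Going from B3LYP-D3(BJ)/def2-SVP to ωB97X-D/6-311+G(d,p)//B3LYP-D3(BJ)/def2-SVP, in electronic energy in the gas phase, raises the barrier, counted from the separated molecules, by 6.2 kcal/mol. Going from B3LYP-D3(BJ)/def2-SVP to ωB97X-D/def2-SVP//B3LYP-D3(BJ)/def2-SVP, in electronic energy in the gas phase, raises the barrier, counted from the separated molecules, by 4.3 kcal/mol.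

Last comes the medium, with two solvents in two models each. At B3LYP-D3(BJ)/def2-SVP, in electronic energy, a conductor-like polarizable continuum model of acetonitrile in place of the gas phase lowers the barrier, counted from the separated molecules, by 3.1 kcal/mol. At B3LYP-D3(BJ)/def2-SVP, in electronic energy, the SMD (solvation model based on density) continuum model of acetonitrile in place of the gas phase lowers the barrier, counted from the separated molecules, by 4.2 kcal/mol. At B3LYP-D3(BJ)/def2-SVP, in electronic energy, a conductor-like polarizable continuum model of toluene in place of the gas phase lowers the barrier, counted from the separated molecules, by 1.4 kcal/mol. At B3LYP-D3(BJ)/def2-SVP, in electronic energy, the SMD (solvation model based on density) continuum model of toluene in place of the gas phase moves the barrier, counted from the separated molecules, by 1.0 kcal/mol: the two values count as about the same.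

What remains is where the step leads. The step ends at a reaction energy of -41.5 kcal/mol in electronic energy between the separate, relaxed molecules of the two sides at ωB97M-V/def2-TZVP//B3LYP-D3(BJ)/def2-SVP in the gas phase. The blind forecast of -35.0 kcal/mol for the reaction energy in electronic energy between the separate, relaxed molecules of the two sides at ωB97M-V/def2-TZVP//B3LYP-D3(BJ)/def2-SVP in the gas phase came out 6.5 kcal/mol too high. The path itself shows a reaction energy of -40.6 kcal/mol in electronic energy between the minima at the two ends of the path at ωB97M-V/def2-TZVP//B3LYP-D3(BJ)/def2-SVP in the gas phase. The geometry's own level shows a reaction energy of -36.3 kcal/mol in electronic energy between the minima at the two ends of the path at B3LYP-D3(BJ)/def2-SVP in the gas phase.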